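Begin at the reactant end of the path, before any bond has started to change: you have two separate molecules. Here is the whole step, with labels on the reacting atoms: `O=c1o[cH:1][c:9](-c2ccccc2)[cH:8][cH:2]1.CO[C:4]#[CH:3]>>CO[C:4]1=[CH:3][C@@H:2]2C(=O)O[C@H:1]1[C:9](c1ccccc1)=[CH:8]2`. As drawn, from left to right, this step is a Diels-Alder reaction of a 2-pyrone with an alkyne.

Take the left-hand molecule. What is it? The pyrone is a ring of six atoms: five carbons and one oxygen. Go round the ring from the ring oxygen and you meet C1, then C9, then C8, then C2, and then the carbonyl carbon, which is bonded to the ring oxygen and carries a second oxygen outside the ring. And the right-hand molecule? It is an alkyne with two different ends: C4 bears a methoxy group through its oxygen, C3 bears a hydrogen, and a triple bond joins the two.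

Now, what do the reacting atoms carry? C1 bears a hydrogen and is bonded to the ring oxygen. C2 bears a hydrogen and is bonded to the carbonyl carbon. C9, the neighbour of C1, bears the phenyl group. C8, the neighbour of C2, bears a hydrogen. You can see that the two ends of the pyrone differ, and so do the two ends of the alkyne.

Which atoms meet? Two bonds form, both between the molecules: C2-C3 forms, and C1-C4 forms. The methoxy-bearing end of the alkyne therefore bonds to C1, the ring carbon next to the phenyl-bearing C9. What happens to the other bonds? Write the pyrone with its double bonds in place, C1 to C9 and C8 to C2. Then C9-C1 drops to a single bond, C2-C8 drops to a single bond, and C8-C9 rises to a double bond. C3-C4 is a triple bond in the alkyne and a double bond in the product. No bond breaks in this step as drawn.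

What do you have at the product end? A bridged structure, with C1 and C2 as its bridgeheads. Three bridges join them: C4 and C3 with their double bond, C9 and C8 with theirs, and the ring oxygen with the carbonyl carbon, the ester group of the old pyrone. The methoxy group stays on C4, the phenyl group stays on C9, and C1, C2, C3 and C8 each bear one hydrogen.

A bond's progress is the share made of its change in Wiberg bond order from end to end of the path; the energies, electronic, in the gas phase, at B3LYP-D3(BJ)/def2-SVP, count from the complex of the two partners. 24.4 kcal/mol up to the saddle point, -40.2 kcal/mol from end to end of the path. The saddle point has C2-C3 at 2.41 Å (bond order 0.26) and C1-C4 at 2.12 Å (bond order 0.35). There the two forming bonds have come 31% of their way on the mean; in its class, 157 steps computed alike, the median is 33% and eight of ten lie between 31% and 35%: this step lies at the lower edge of that span, within a point of its end. Up to a reaction energy of -31.9 kcal/mol, their median, these steps make up the more downhill half, with saddle points at a median of 32%; the other half at 34%: in this class the bonds have come less far at the saddle points of the more downhill steps; this step is of the more downhill half. Taken class by class, 154 classes computed alike: the classes' saddle points lie at a median of 26% in the third with the most downhill median reaction energies (-108.0 kcal/mol to -35.0 kcal/mol), 39% in the middle third, 51% in the third at the uphill end (-10.0 kcal/mol to +38.3 kcal/mol); this step's class, at -31.9 kcal/mol, belongs to the middle third; for related steps textbooks know this direction, the more downhill the earlier the saddle point, as the Hammond postulate. Eight of ten or more of the steps of this step's class keep within 2 points of its median; allow for as much on a next step of the class; less far the more downhill that next step is.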